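The step is drawn as `C/[N+:8]([CH2-:5])=[CH:3]/C.CCCC[C:1]#[CH:7]>>CCCC[C:1]1=[CH:7][C@@H:3](C)[N:8](C)[CH2:5]1`. Read from the left, `[CH2-:5]/[N+:8](C)=[CH:3]\C` has a methyl group on N8, and N8 is flanked by two carbons. C5 is a bare methylene end with a formal negative charge, while C3 bears one hydrogen and a methyl group and is tied to the positively charged N8 by a double bond. In `[CH:7]#[C:1]CCCC`, a butyl chain sits on C1 and a lone hydrogen on C7, and these two carbons share a triple bond. The step drawn here, read from left to right, is a 1,3-dipolar cycloaddition of an azomethine ylide to an alkyne.

The right side of the drawing, `CCCC[C:1]1=[CH:7][C@@H:3](C)[N:8](C)[CH2:5]1`, shows which bonds must form: C3-C7 and C5-C1, two new bonds that close a ring of five atoms, C1, C7, C3, N8 and C5. The methyl groups on C3 and N8 are carried into that ring, the butyl chain stays on C1, and C5 is now a methylene group between N8 and C1. C3-N8 drops to a single bond. C5-N8 is drawn single on both sides of the arrow, C7-C1 is drawn double in the ring, and N8 carries no formal charge there.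

What the drawing leaves open is the course of these changes: where the transition state lies, how high it stands, and in what order the two new bonds are made. What follows is electronic energy at B3LYP-D3(BJ)/def2-SVP in the gas phase, with each barrier counted from the complex of the two partners, wherever nothing else is named. Bond orders are Wiberg bond orders in the IAO basis.

The distances to watch along the path are C3-C7 and C5-C1. The point at 2% of the stretch of the path in which the bonds change has an electronic energy at B3LYP-D3(BJ)/def2-SVP in the gas phase of 3.0 kcal/mol above the complex of the two partners, with 2.77 Å for C3-C7 (bond order 0.07), 2.80 Å for C5-C1 (0.07). Where on the way does the transition state lie? The transition state lies at 28% of the stretch of the path in which the bonds change. How high does that saddle point stand? The climb comes out as a barrier of 5.5 kcal/mol at B3LYP-D3(BJ)/def2-SVP in the gas phase, in electronic energy, above the complex of the two partners, beside a barrier of 7.0 kcal/mol at ωB97M-V/def2-TZVP//B3LYP-D3(BJ)/def2-SVP in the gas phase, in electronic energy, above the complex of the two partners.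

How far have the new bonds come at that saddle point, judged by their bond orders? The two forming bonds have made 21% of their change in bond order at the transition state, on average: by that measure (under 40% early, over 60% late) it is early; where it lies on the way, in per cent of the stretch, is another measure. Has either C5-C1 or C3-C7 come further there? At the transition state, C5-C1 and C3-C7 are about equally far along. And over the whole stretch, do C5-C1 and C3-C7 change together or one after the other? Along the path C5-C1 and C3-C7 change together. Along the path the bonds change in one stage.

The atoms to look at now are again C3, C7, C5 and C1. The point at 75% of the stretch of the path in which the bonds change has an electronic energy at B3LYP-D3(BJ)/def2-SVP in the gas phase of 30.0 kcal/mol below the complex of the two partners, with 1.91 Å for C3-C7 (bond order 0.80), 1.87 Å for C5-C1 (0.82). The point at 75% of that stretch is not the path's end: its energy stands 47.5 kcal/mol above the minimum at the product end of the path. The calculation finds a -77.5 kcal/mol reaction energy at B3LYP-D3(BJ)/def2-SVP in the gas phase, in electronic energy, between the minima at the two ends of the path.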